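In `[CH:4]#[C:8][C:3](C)(N)[CH:5]=C` the carbon C3 carries four different neighbours: a methyl group, an amino group, the vinyl carbon C5 and the alkyne carbon C8. C8 is triply bonded to C4, the terminal carbon of the alkyne, which bears one hydrogen. The second molecule is `[H][H]`, made of Ha and Hb.

What has to happen to reach `C=[CH2:5]` and `[CH2:4]=[C:8]=[C:3](C)N`? Two bonds form, C5-Hb and C4-Ha. Two bonds break, Ha-Hb and C3-C5. In the drawn product C4-C8 drops to a double bond and C3-C8 rises to a double bond, so C8 becomes the middle carbon of an allene. The whole change reads `C=[CH:5][C:3](C)(N)[C:8]#[CH:4].[H][H]>>C=[CH2:5].C[C:3](N)=[C:8]=[CH2:4]`, and the reacting atoms form a ring of six atoms at the transition state.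

What would one expect from these structures alone? The forecaster reasoned that the splitting of the hydrogen molecule would be the costly part, since its strong bond should get hardly any help from the partner. It thought that the amino group on C3 could ease the climb only slightly, so the barrier was expected to be very high. The forecaster argued that the hydrogen molecule would have to be engaged before the carbon skeleton could respond, so C4-Ha should change before C3-C5. The forecaster judged the overall change to be roughly balanced in energy, and it reasoned that the transition state should therefore stand in the middle of the path. A single passage through one transition state was expected.

Two conventions are needed for what the calculation found. On energies, what follows is electronic energy at B3LYP-D3(BJ)/def2-SVP in the gas phase wherever nothing else is named, with each barrier counted from the complex of the two partners. On bonding, the bond orders are of Wiberg's kind, in the IAO basis.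

Where do the atoms stand at the reactant end of the path? The things to look at are the two carbon-hydrogen contacts and the bond within the hydrogen molecule: at 2% of the stretch of the path in which the bonds change the electronic energy at B3LYP-D3(BJ)/def2-SVP in the gas phase is 25.6 kcal/mol above the complex of the two partners, with C5-Hb at 1.99 Å (bond order 0.05), C4-Ha at 1.93 Å (0.05), Ha-Hb at 0.76 Å (0.91), C3-C5 at 1.57 Å (0.94).

How high is the top? The path passes over a 50.8 kcal/mol barrier in electronic energy above the complex of the two partners at B3LYP-D3(BJ)/def2-SVP in the gas phase. On the same geometry the second method finds a 62.6 kcal/mol barrier in electronic energy above the complex of the two partners at ωB97M-V/def2-TZVP//B3LYP-D3(BJ)/def2-SVP in the gas phase. Concerning that height, the blind forecast of 55.0 kcal/mol for the barrier in electronic energy above the complex of the two partners at B3LYP-D3(BJ)/def2-SVP in the gas phase lies 4.2 kcal/mol over the calculated value.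

Where on the path does the top lie? The transition state comes at 34% of the stretch of the path in which the bonds change. The blind forecast that the transition state would be central holds: judged by how far the bond changes have come, the transition state is central.

What remains to be done beyond the top? The bond to watch now is the one between the quaternary carbon and the vinyl group: at 73% of the stretch of the path in which the bonds change the electronic energy at B3LYP-D3(BJ)/def2-SVP in the gas phase is 20.8 kcal/mol above the complex of the two partners, with C5-Hb at 1.09 Å (bond order 0.90), C4-Ha at 1.11 Å (0.88), Ha-Hb at 1.64 Å (0.02), C3-C5 at 1.90 Å (0.40).

Do the two new bonds to hydrogen keep pace with each other? In the computed path, along the path C5-Hb and C4-Ha change together.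

And how does the carbon-carbon bond stand relative to them? As to the sequence, the blind forecast that C4-Ha would change before C3-C5 along the path holds: along the path C3-C5 lags behind C4-Ha.

Is there any resting place on the way? On the number of stages, the forecast that the path would run in one stage holds: the path runs in one stage.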